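`C[C@H:7]1[CH:1]=[C:2](c2cccc(Cl)c2)[CH2:6][S:4]1(=O)=O`

Two bonds have to be broken, C7-S4 and C6-S4, and both end at the same sulfur atom, S4. No bond forms between atoms that were apart. What gets made is a new arrangement of double bonds along the carbons: C7-C1 rises to a double bond, C2-C6 rises to a double bond, and C1-C2 drops to a single bond.

The starting material is `C[C@H]1C=C(c2cccc(Cl)c2)CS1(=O)=O`; with its atoms labelled, it is `C[C@H:7]1[CH:1]=[C:2](c2cccc(Cl)c2)[CH2:6][S:4]1(=O)=O`. It is a five-membered ring that holds four carbons and one sulfur, with two oxygens on the sulfur. Going round the ring from the sulfur, the atoms run S4, C7, C1, C2, C6 and back to S4. C7 carries the methyl group and one hydrogen, and it is a stereocentre as drawn. C1 carries one hydrogen. C2 bears the aryl group, a phenyl ring with a chlorine meta to the point of attachment. C6 is a plain methylene carbon with two hydrogens, sitting between C2 and S4.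

Two molecules come out of this one. The sulfur leaves with both of its oxygens as `O=S=O`. The four ring carbons remain as the open chain `C=C(/C=C/C)c1cccc(Cl)c1`, labelled `C/[CH:7]=[CH:1]/[C:2](c1cccc(Cl)c1)=[CH2:6]`. The methyl group stays on C7, which now carries one hydrogen and no stereocentre; the methyl group and C2 stand trans across the C7-C1 double bond. The aryl group stays on C2, now an inner carbon of the chain, with its chlorine in the same place on the phenyl ring. C6 keeps its two hydrogens and is the methylene end of the chain.

As drawn, this reaction is a cheletropic loss of sulfur dioxide from a 3-sulfolene to a diene; a card of that class is counted over 36 such reactions that we have computed ourselves, each with a path that joins its two ends; all of them are computed here along the path that forms the new stereogenic double bond in the (E) form, start from a 3-sulfolene with groups at position 2 or 5 and at position 3 or 4, and vary in the group on a double-bond carbon of 3-sulfolene, with a fixed methyl group on the saturated ring carbon on the far side of the double bond. The level is ωB97M-V/def2-TZVP//B3LYP-D3(BJ)/def2-SVP in the gas phase, the energies are electronic, and a barrier counts from the minimum at the reactant end of the path. The card's barriers have a median of 32.4 kcal/mol; eight of ten lie between 31.3 kcal/mol and 33.3 kcal/mol. Tried on its own members, each left out in turn, the median of the others misses the calculated barrier by 0.7 kcal/mol on the mean; 97% of these estimates lie within two kcal/mol. Left out in its turn, this reaction is given 32.5 kcal/mol. Calculated, the barrier is 32.4 kcal/mol. This barrier lies inside the span in which eight of ten of the card's barriers lie. The estimate is 0.1 kcal/mol too high; this miss is smaller than the card's mean error, 0.7 kcal/mol. At the saddle point, for C7-S4 eight of ten of the card's reactions have 2.42 Å to 2.48 Å, the card estimates 2.46 Å, and the calculation gives 2.45 Å; for C6-S4 eight of ten of the card's reactions have 2.10 Å to 2.20 Å, the card estimates 2.14 Å, and the calculation gives 2.14 Å. By how far its bonds have changed, this is a central transition state.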